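Faced with `C[C:8]1=[N+:5]([O-:9])CCC1.CO/[CH:2]=[CH:1]/C>>CO[C@@H:2]1[C@@:8]2(C)CCC[N:5]2[O:9][C@H:1]1C`, the forecaster thought that the carbon-carbon bond C8-C2 and the carbon-oxygen bond O9-C1 would form in a single event. As drawn, from left to right, this step is a 1,3-dipolar cycloaddition of a nitrone to an alkene. Partner A is `C[C:8]1=[N+:5]([O-:9])CCC1`, which bears N5, C8 and O9, and partner B is `C/[CH:1]=[CH:2]/OC`, which bears C1 and C2.

Partner A is a ring of five atoms, in which C8 is double-bonded to N5 and three methylene groups link C8 back to N5. O9 is attached to N5, and C8 also carries a methyl group. N5 bears a formal positive charge and O9 a formal negative charge. Partner B is an open chain with C2-C1 as its double bond: C2 carries the methoxy group and C1 carries a methyl group. In the drawn product C8 is bonded to C2 and O9 to C1, so a second ring closes that contains C8, C2, C1, O9 and N5. C8-N5 and C2-C1 drop to a single bond.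

The forecaster reasoned that the methoxy group on C2 would polarise the alkene and that the same polarisation would set the two forming bonds apart. It reasoned that C8-C2 would be the more developed bond at the transition state. O9-C1 was expected to trail that bond and to remain clearly the longer of the two. The forecaster judged that the methyl groups on C8 and C1 would stretch both forming bonds slightly. The forecaster pictured a barrier counted from a stable, weakly bound complex. The forecaster argued that building the quaternary centre at C8 would push that barrier up somewhat. The transition state should sit near the middle of the path.

The calculation locates a saddle point with a single imaginary frequency of 464i cm-1, and along the path the bonds change in one stage. The motion in that mode can be divided between the two forming bonds. Of the stretching of the two forming bonds in the imaginary mode, C8-C2 makes up 53%. Of the stretching of the two forming bonds in the imaginary mode, O9-C1 makes up 47%.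

How far apart are the reacting atoms at this point? For the carbon-carbon bond the optimised structures have C8-C2 at 1.57 Å at the product end of the path and C8-C2 at 2.15 Å at the transition state. The forecast of 2.20 Å for C8-C2 is 0.05 Å longer than the calculated value and counts as a hit. The carbon-oxygen bond shows O9-C1 at 1.44 Å at the product end of the path and O9-C1 at 2.00 Å at the transition state. The forecast of 2.50 Å for O9-C1 is 0.50 Å longer than the calculated value. The guess that O9-C1 would remain clearly the longer of the two forming bonds does not hold: it is the shorter at the transition state.

The next question is how much of each bond has formed by the saddle point. By bond order is meant the Wiberg bond order in the IAO basis, by charge the IAO charge, at B3LYP-D3(BJ)/def2-SVP. The two forming bonds show C8-C2 with a bond order of 0.43 at the transition state and O9-C1 with a bond order of 0.42. Three bonds already present in the partners show C8-N5 with a bond order of 1.24, C2-C1 with a bond order of 1.38 and N5-O9 with a bond order of 1.19. C8-C2 has covered 46% of the way to its product bond order, and O9-C1 has covered 45% of the way to its product bond order. The two forming bonds have made 45% of their change in bond order on average. As to the place of the saddle point on the path, the blind forecast that the transition state would be central holds: this is a central transition state.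

What charges do the two ends of the carbon-oxygen bond carry? Atom O9 has a charge of -0.53 e on O9 at the reactant end of the path and a charge of -0.42 e on O9 at the transition state. For C1 the calculation has a charge of -0.21 e on C1 at the reactant end of the path and a charge of -0.09 e on C1 at the transition state.

The energy of the step remains. The level is PBE0-D3(BJ)/def2-TZVP//B3LYP-D3(BJ)/def2-SVP in the gas phase, the energies are given in electronic energy and a barrier is counted from the complex of the two partners, unless something else is named. This step's numbers are for its endo transition state, which lies above the exo one. Endo and exo go by the alkene's methyl group here, and not by its ether group. Between the two ends of the path lies a -10.2 kcal/mol reaction energy at PBE0-D3(BJ)/def2-TZVP//B3LYP-D3(BJ)/def2-SVP in the gas phase, in electronic energy, between the minima at the two ends of the path. Reaching the shape of the saddle point costs each partner energy, and the contact between them pays part of it back. The 23.3 kcal/mol of electronic energy to distort partner A, the 17.1 kcal/mol of electronic energy to distort partner B and the electronic interaction energy of -21.9 kcal/mol between them add up to the barrier of 18.5 kcal/mol in electronic energy above the separated molecules at B3LYP-D3(BJ)/def2-SVP in the gas phase. Going from the gas phase to the SMD (solvation model based on density) continuum model of toluene at B3LYP-D3(BJ)/def2-SVP, in electronic energy, raises the barrier, counted from the separated molecules, by 2.8 kcal/mol. Going from the gas phase to the SMD (solvation model based on density) continuum model of acetonitrile at B3LYP-D3(BJ)/def2-SVP, in electronic energy, raises the barrier, counted from the separated molecules, by 3.9 kcal/mol.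

How high is the climb from the complex of the two partners? The calculation arrives at a barrier of 28.6 kcal/mol at PBE0-D3(BJ)/def2-TZVP//B3LYP-D3(BJ)/def2-SVP in the gas phase, in electronic energy, above the complex of the two partners. The blind forecast of 15.0 kcal/mol for the barrier in electronic energy above the complex of the two partners at PBE0-D3(BJ)/def2-TZVP//B3LYP-D3(BJ)/def2-SVP in the gas phase lies 13.6 kcal/mol under the calculated value.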